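A forecaster working blind had the structures, the bonds that change, the level, the medium and the question, and no number of the calculation was in view. The reaction as drawn is `[H]/[N:5]=[C:1](/C)N.C/[N:7]=[CH:8]/[NH2:6]>>[H]/[N:6]=[CH:8]\[N:7](C)[NH:5][CH:1](C)N`. Partner A is `C/[N:7]=[CH:8]/[NH2:6]`, which bears H6, N6, N7 and C8, and partner B is `[H]/[N:5]=[C:1](/C)N`, which bears C1 and N5. Reading the drawing, two bonds form, H6-C1 and N7-N5, and N6-H6 breaks. N6-C8 rises to a double bond, while C8-N7 and C1-N5 each drop to a single bond. In the product C1 carries hydrogen, a methyl group, an amino group and N5, and N7 keeps its methyl group. The reacting atoms H6, C1, N5, N7, C8 and N6 form a ring of six atoms at the transition state.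

The forecaster reasoned that the hydrogen would arrive at an electron-poor carbon already bearing two nitrogens and a methyl group. It argued that such a carbon would take hydrogen more like a hydride than a proton. The forecaster judged the bond trade unfavourable: a weak nitrogen-nitrogen single bond would form at the expense of a strong carbon-nitrogen double bond. It concluded that the product should lie uphill and that the transition state should sit closer to the product than to the reactants. The barrier was expected to be that of a thermal pericyclic process made worse by this trade. The hydrogen should already be on its way to carbon at the saddle point, and the nitrogen-nitrogen bond should be formed to a lesser degree. The forecaster concluded that the transition state would be late.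

For the numbers, the level is ωB97M-V/def2-TZVP//B3LYP-D3(BJ)/def2-SVP in the gas phase and the energies are given in electronic energy, unless something else is named; a barrier is counted from the separated molecules. The frontier orbitals of the separated partners come next: the gap from the HOMO of partner A to the LUMO of partner B at B3LYP-D3(BJ)/def2-SVP, 7.1 eV, is smaller than the gap from the HOMO of partner B to the LUMO of partner A at B3LYP-D3(BJ)/def2-SVP, 7.4 eV. At the saddle point the energy divides between deformation and attraction: the 68.5 kcal/mol of electronic energy to distort partner A, the 29.5 kcal/mol of electronic energy to distort partner B and the electronic interaction energy of -32.7 kcal/mol between them add up to the barrier of 65.3 kcal/mol in electronic energy above the separated molecules at B3LYP-D3(BJ)/def2-SVP in the gas phase. The reference figure for the step is a barrier in electronic energy above the separated molecules at ωB97M-V/def2-TZVP//B3LYP-D3(BJ)/def2-SVP in the gas phase that comes to 73.9 kcal/mol. The blind forecast of 40.0 kcal/mol for the barrier in electronic energy above the separated molecules at ωB97M-V/def2-TZVP//B3LYP-D3(BJ)/def2-SVP in the gas phase lies 33.9 kcal/mol under the calculated value.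

The geometry of the saddle point comes next. The N-H bond starts from an N6-H6 distance of 1.01 Å at the reactant end of the path and reaches an N6-H6 distance of 1.50 Å at the transition state. The new bond to hydrogen ends at an H6-C1 distance of 1.11 Å at the product end of the path and stands at an H6-C1 distance of 1.24 Å at the transition state. The forecast of 1.45 Å for H6-C1 is 0.21 Å longer than the calculated value. The nitrogen-nitrogen bond ends at an N7-N5 distance of 1.40 Å at the product end of the path and stands at an N7-N5 distance of 2.04 Å at the transition state. The forecast of 1.85 Å for N7-N5 is 0.19 Å shorter than the calculated value.

For the bonding, the bond orders are of Wiberg's kind, in the IAO basis and the charges are IAO charges, at B3LYP-D3(BJ)/def2-SVP. The three bonds that form or break show H6-C1 with a bond order of 0.58 at the transition state, N7-N5 with a bond order of 0.46 and N6-H6 with a bond order of 0.29. The remaining framework has N6-C8 with a bond order of 1.50, C8-N7 with a bond order of 1.43 and C1-N5 with a bond order of 1.29. Along the path the bonds change in one stage. Measured against the product, H6-C1 has covered 63% of the way to its product bond order at the transition state, and N7-N5 has covered 45% of the way to its product bond order. For the bond that breaks, N6-H6 has covered 68% of the way to its product bond order. On average the three forming and breaking bonds stand at 59% of their change in bond order, with a synchronicity of 0.88 at the transition state. The blind forecast that the transition state would be late does not hold: the saddle point is central.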